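`c1ccc(Oc2cnc[c:4]([N:1]=[N+:6]=[N-:9])[n:5]2)cc1`

A: The azide group sits on C4, bound through N1, with N6 in the middle and N9 at its end. Next to C4 in the ring stands N5, and the other ring neighbour of N5 carries the phenoxy group.

B: And the change itself?

A: The step runs `c1ccc(Oc2cnc[c:4]([N:1]=[N+:6]=[N-:9])[n:5]2)cc1>>c1ccc(Oc2cnc[c:4]3[n:1][n:6][n:9][n:5]23)cc1`. N5-N9 forms, so a new ring closes.

A: The step drawn here, read from left to right, is an azide-tetrazole ring closure.

B: What would one expect from the structures alone?

A: The forecaster reasoned that the main cost was bending the azide and partly localizing the lone pair on N5, but it was mistaken about that pair, which is already localized in the plane of the ring. It judged that the azide standing next to N5 had the closure built in. The phenoxy oxygen should donate electron density to N5 and make it a better nucleophile, which should lower the barrier.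

B: And the far end of the step?

A: The phenoxy group should also make the closed product less favourable, because it should compete with N5 for donation. The second ring nitrogen should favour the open azide by withdrawing electron density. The forecaster expected the gain from the new ring to outweigh what the azide gives up, so the closure should run downhill.

B: Which number counts as the barrier?

A: Here the level is ωB97M-V/def2-TZVP//B3LYP-D3(BJ)/def2-SVP in the gas phase, energies are told in electronic energy and a barrier is measured from the reactant at its lowest located minimum, save where something else is named. The calculation gives a barrier of 23.2 kcal/mol in electronic energy above the reactant at its lowest located minimum at ωB97M-V/def2-TZVP//B3LYP-D3(BJ)/def2-SVP in the gas phase.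

A: The blind forecast of 23.0 kcal/mol for the barrier in electronic energy above the reactant at its lowest located minimum at ωB97M-V/def2-TZVP//B3LYP-D3(BJ)/def2-SVP in the gas phase came out 0.2 kcal/mol too low, which counts as a hit.

B: Now the vibrations. What enters first?

A: Zero-point energy is the vibrational energy that a molecule keeps even in its lowest state. Its inclusion brings a barrier of 22.5 kcal/mol in electronic energy with zero-point energy above the reactant at its lowest located minimum at ωB97M-V/def2-TZVP//B3LYP-D3(BJ)/def2-SVP in the gas phase.

B: And the thermal terms?

A: Enthalpy gives a barrier of 21.9 kcal/mol in enthalpy above the reactant at its lowest located minimum at ωB97M-V/def2-TZVP//B3LYP-D3(BJ)/def2-SVP in the gas phase. The harmonic treatment of free energy yields a barrier of 22.9 kcal/mol in free energy (harmonic, 1 atm) above the reactant at its lowest located minimum at ωB97M-V/def2-TZVP//B3LYP-D3(BJ)/def2-SVP in the gas phase. Treating the low modes after Grimme yields a barrier of 23.0 kcal/mol in free energy (low modes after Grimme, 1 atm) above the reactant at its lowest located minimum at ωB97M-V/def2-TZVP//B3LYP-D3(BJ)/def2-SVP in the gas phase.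

B: What of the standard state?

A: The Grimme treatment shows a barrier of 23.0 kcal/mol in free energy (low modes after Grimme, 1 M) above the reactant at its lowest located minimum at ωB97M-V/def2-TZVP//B3LYP-D3(BJ)/def2-SVP in the gas phase. The harmonic treatment shows a barrier of 22.9 kcal/mol in free energy (harmonic, 1 M) above the reactant at its lowest located minimum at ωB97M-V/def2-TZVP//B3LYP-D3(BJ)/def2-SVP in the gas phase.

B: Where does the step lead?

A: The path has a reaction energy of 4.2 kcal/mol in electronic energy between the minima at the two ends of the path at ωB97M-V/def2-TZVP//B3LYP-D3(BJ)/def2-SVP in the gas phase. The geometry's functional has a reaction energy of 10.0 kcal/mol in electronic energy between the minima at the two ends of the path at B3LYP-D3(BJ)/def2-SVP in the gas phase. The closure also shows a reaction energy of 3.7 kcal/mol in electronic energy between the reactant and the product, each at its lowest located minimum at ωB97M-V/def2-TZVP//B3LYP-D3(BJ)/def2-SVP in the gas phase.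

A: The blind forecast of -6.0 kcal/mol for the reaction energy in electronic energy between the reactant and the product, each at its lowest located minimum at ωB97M-V/def2-TZVP//B3LYP-D3(BJ)/def2-SVP in the gas phase came out 9.7 kcal/mol too low.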